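`C(#CC#C/C=C/[CH:9]=[CH:4]/C(CCCCC)=O)CCCO.[CH:3]1[CH:5]=[CH:1]C[CH:7]=1.O=c1c(c(Nc2ccccc2)c1=O)Nc1ccccc1`

What barrier and what lengths of the forming bonds C9-C1 and C4-C7 belong to the transition state of the step `C(#CC#C/C=C/[CH:9]=[CH:4]/C(CCCCC)=O)CCCO.[CH:3]1[CH:5]=[CH:1]C[CH:7]=1.O=c1c(c(Nc2ccccc2)c1=O)Nc1ccccc1>>OCCCC#CC#C/C=C/[C@H:9]1[C@@H:4]([C@@H:7]2C[C@H:1]1[CH:5]=[CH:3]2)C(CCCCC)=O.c1cc(Nc2c(c(=O)c2Nc2ccccc2)=O)ccc1`?

The forecaster reasoned that the diphenylsquaramide should bind the ketone oxygen through its two nitrogen-hydrogen groups. It thought that this binding would lower the acceptor orbital of the substrate and polarise the alkene further. The forecaster reasoned that a ketone directly on C4 would put the largest acceptor coefficient on the beta carbon, C9. The cyclopentadiene should therefore attack C9 first, and C9-C1 should run well ahead of C4-C7. The forecaster argued that the binding would strengthen this imbalance, because charge should build up on the oxygen as C9-C1 formed. The forecaster judged that the conjugated chain on C9 would work slightly against this, but the activated ketone should dominate. The forecaster expected a clearly asynchronous transition state.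

For the barrier, the forecaster reasoned that substitution at the beta carbon and the lost conjugation between the alkene and the chain would raise it a little. It thought that the double activation by the diphenylsquaramide would lower it by a larger amount. The forecaster assumed that attraction among the three partners would be banked in the reactant minimum, so the barrier should gain nothing from it. The forecaster concluded on a single figure for the barrier after balancing these effects. The forecaster was shown the structures, the changing bonds, the method and the questions, but no number.

The reaction is a Diels-Alder reaction of an unsaturated carbonyl compound with a squaramide beside it.

Behind both energies and geometries stands OrbMol v2, a neural network potential. The potential imitates ωB97M-V with def2-TZVPD. Energies and geometries both carry a correction from a small network trained on similar steps at the potential's target DFT level. The measure is gas-phase electronic energy, from the minimum at the start of the path; at the reactant end the molecules form a single complex.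

The overall step carries a reaction energy of -16.4 kcal/mol between the minima at either end, with the products still together as one complex. For the climb to the saddle point, the calculation arrives at a barrier that comes to 19.7 kcal/mol. The blind guess of 15.0 kcal/mol for the barrier lies 4.7 kcal/mol under the calculated value. The barrier starts from a single arrangement and conformer of the partners, and a lower one may exist.

Now the bonds themselves. GFN2-xTB provided the Wiberg bond orders. Inside the substrate, the saddle point shows a C4-C9 bond order of 1.37 in the transition structure. The cyclopentadiene part carries a C1-C5 bond order of 1.41, a C5-C3 bond order of 1.39 and a C3-C7 bond order of 1.52.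

The two new bonds remain. The product shows C9-C1 of length 1.57 Å in the path's last minimum and C4-C7 measuring 1.57 Å at the path's end. Turning to the saddle point, the calculation puts a C9-C1 bond order of 0.38 at the transition state beside C9-C1 measuring 2.05 Å at the saddle point. The guess of 2.10 Å for C9-C1 is 0.05 Å longer than the calculated value. The computed structure has a C4-C7 bond order of 0.21 beside C4-C7 at 2.42 Å at the saddle point. The guess of 2.60 Å for C4-C7 is 0.18 Å longer than the calculated value. Not drawn is a hydrogen bond at all three points, from a hydrogen on nitrogen of the diphenylsquaramide to a carbonyl oxygen (two bonds from C4). The drawing leaves out a hydrogen bond from another hydrogen on nitrogen of the diphenylsquaramide to a carbonyl oxygen (two bonds from C4), present at all three points. The carbonyl group on the alkene lies away from the diene (exo), and the other approach is not told here.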